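Which bonds have to be made and broken in `N#CC[C:5]([CH2:7][O:9][CH:4]=[CH2:1])=[CH2:6]>>N#CC[C:5](=[CH2:7])[CH2:6][CH2:1][CH:4]=[O:9]`?

C1-C6 has to be made, and O9-C7 has to be broken. As drawn, from left to right, this step is a Claisen-type [3,3]-sigmatropic rearrangement of an allyl vinyl or allyl aryl ether, sulfide or amine. On the left stands an ether: O9 links the methylene carbon C7 to C4, and C4 carries a hydrogen and a double bond to the methylene end C1. C7 is bonded to C5, which has a double bond to the methylene end C6 and also bears a methylene group carrying the cyano group. On the right stands an aldehyde with an alkene in its chain. C4-O9 rises to a double bond and C1-C4 drops to a single bond, with C4 as the aldehyde carbon. At the other end of the new C1-C6 bond, C5-C6 drops to a single bond and C7-C5 rises to a double bond, with C7 as a methylene end.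

Only the level of the energy changes: the geometries are those of B3LYP-D3(BJ)/def2-SVP; a reaction energy is the difference between the reactant and the product, each at its lowest located minimum; all energies are electronic energies in the gas phase. The reaction energy of this step is -14.4 kcal/mol at M06-2X/def2-TZVP, -16.8 kcal/mol at ωB97M-V/def2-TZVP: the reaction energy shifts by -2.4 kcal/mol. Over 2,197 counted steps of this class, the median shift is -2.6 kcal/mol and eight of ten fall between -3.4 kcal/mol and -1.4 kcal/mol; among those counted, this step lies inside that span. With a further step of this class in hand, the reaction energy at ωB97M-V/def2-TZVP is estimated as the one at M06-2X/def2-TZVP less 2.6 kcal/mol, give or take 1.2 kcal/mol, as far as that span reaches from the median; the margin tells how well the one level can stand in for the other in this class, not how accurate either is. Applied to this step, the rule turns -14.4 kcal/mol into -17.0 kcal/mol (less 2.6 kcal/mol); the value computed at ωB97M-V/def2-TZVP is -16.8 kcal/mol, a gap of 0.2 kcal/mol, inside the margin.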